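Here is the problem as it is set. Take `[CH3:5][C:10]#[N:8].C=[C:4](C)[CH2:7][OH:1]>>[O:1]=[CH2:7].C=[CH:4]C.[NH:8]=[C:10]=[CH2:5]`, in which `CC#N` and `C=C(C)CO` give `C=O`, `C=CC` and `C=C=N`. How high is the barrier, and how long are the five forming and breaking bonds at the transition state? The RGD1 data set reports no path followed from this saddle point at a DFT level; it assigned the saddle point to this reaction with a trained classifier. The saddle point and the energies are the set's: electronic energies at B3LYP-D3/TZVP in the gas phase, each side as the set optimised it, each molecule on its own. Ours, at B3LYP-D3(BJ)/def2-SVP on the set's geometries, are the bond orders (Wiberg, IAO basis) and the IAO charges.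

You begin with the drawn structures. Which bonds change? C4-H5 and H1-N8 are the new bonds. C5-H5, O1-H1 and C7-C4 are the bonds that break. So the nitrile hands over a methyl hydrogen at one side and takes up the hydroxyl hydrogen at the other. What kind of transition state is it? The reacting atoms form a ring of eight atoms.

How high would you put the barrier from the structures alone? The forecaster reasoned that the methyl hydrogen is only weakly acidic. It reasoned that C4 has no lone pair to receive a hydrogen until its bond to C7 has largely broken. The forecaster thought that five bonds changing at once should add to the cost, and it expected a very high barrier. For C7-C4 the forecaster expected a bond stretched well beyond a normal single bond. For H1 the forecaster argued that O1 should turn acidic as its bond to carbon gains double-bond character, and that N8 should turn basic as C5 gives up its hydrogen. It expected H1 to be somewhat past the midpoint between O1 and N8.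

Now to the energies. The calculation gives a barrier of 71.1 kcal/mol above the separate reactants. On that height, the blind forecast of 90.0 kcal/mol for the barrier was 18.9 kcal/mol too high. The two sides differ by a 40.8 kcal/mol reaction energy. For the way back you have a reverse barrier above the separate products that comes to 30.3 kcal/mol.

Where do the atoms stand? The optimised saddle point shows lengths of 1.15 Å for C4-H5 and 1.53 Å for H1-N8 and 1.92 Å for C5-H5 and 1.06 Å for O1-H1 and 2.06 Å for C7-C4 at the transition state. The forecast of 2.10 Å for C7-C4 was 0.04 Å too long, which counts as a hit. As for the hydroxyl hydrogen, the forecast of 1.35 Å for O1-H1 was 0.29 Å too long. How far has each bond come? Among the carbon bonds, C5-H5 stands at 83% of its change in bond order, C4-H5 stands at 78% of its change in bond order, and C7-C4 stands at 60% of its change in bond order. At the heteroatom side of the ring, O1-H1 stands at 31% of its change in bond order, and H1-N8 stands at 28% of its change in bond order.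

Answer: a barrier of 71.1 kcal/mol above the separate reactants at B3LYP-D3/TZVP; C4-H5 at 1.15 Å and H1-N8 at 1.53 Å and C5-H5 at 1.92 Å and O1-H1 at 1.06 Å and C7-C4 at 2.06 Å at the transition state. A second calculation, at the more reliable ωB97M-V/def2-TZVP//B3LYP-D3(BJ)/def2-SVP and with each molecule at its lowest located minimum, gives this step a forward barrier of 82.1 kcal/mol and a reaction energy of +46.6 kcal/mol.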